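`CC(C)[C:2](=[CH2:7])[CH2:4][Se@@:6](C)=[O:9]`

Look at what hangs on the reacting atoms: C2 carries an isopropyl group and is bonded to two methylene carbons, C7 and C4; C7 is the terminal end of the alkene, and C4 holds the selenium. Se6 carries a methyl group and O9, the oxygen drawn double-bonded to it, and the drawing marks Se6 as a stereocentre. The step: `CC(C)[C:2](=[CH2:7])[CH2:4][Se@@:6](C)=[O:9]>>CC(C)[C:2]([CH2:7][O:9][Se:6]C)=[CH2:4]`. The step drawn here, read from left to right, is a [2,3]-sigmatropic rearrangement of an allylic sulfoxide or selenoxide (the Mislow-Evans type). Left side: one neutral alkene with the selenoxide group on its allylic carbon. Right side: one neutral isomer, in which a chain runs from C7 through O9 to Se6 and ends in the methyl group. New on the product side is C7-O9; gone is C4-Se6. C7-C2 drops to a single bond, C2-C4 rises to a double bond, and Se6-O9 drops to a single bond. On the right, C4 is the terminal alkene carbon, and Se6 has two single bonds and no stereo mark. All energies are electronic energies in the gas phase; reaction energies are differences between the reactant and the product, each at its lowest located minimum; one set of geometries, optimised at B3LYP-D3(BJ)/def2-SVP, serves both levels. This step's reaction energy is -18.4 kcal/mol at B3LYP-D3(BJ)/def2-SVP and -12.0 kcal/mol at B3LYP-D3(BJ)/def2-TZVP; that is a shift of +6.4 kcal/mol. Over 139 counted steps of this class, the shift has a median of +11.6 kcal/mol, eight of ten from +6.5 kcal/mol to +13.0 kcal/mol; this step, one of those counted, lies under that span. For a further step of this class, add 11.6 kcal/mol to its reaction energy at B3LYP-D3(BJ)/def2-SVP to estimate the one at B3LYP-D3(BJ)/def2-TZVP, usually to within 5.1 kcal/mol (how far the span above reaches from its median); what the margin covers is the shift's spread among the counted steps, not the error of either level. On this step: -18.4 kcal/mol plus 11.6 kcal/mol gives -6.8 kcal/mol; the value computed at B3LYP-D3(BJ)/def2-TZVP is -12.0 kcal/mol, 5.2 kcal/mol away, outside the margin.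

How often such an estimate holds was counted on some computed cases of the class; for further cases it may hold less often.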